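Which bonds have to be made and broken in `CS[c:4]1o[cH:9][cH:3][cH:7]1.C[N:6]=[O:1]>>CS[C@@:4]12O[C@@H:9]([CH:3]=[CH:7]1)[O:1][N:6]2C`, and what barrier does this step have?

The step drawn here, read from left to right, is a hetero-Diels-Alder reaction of a diene with a heterodienophile.

The bonds to be made are C4-N6 and C9-O1, two new sigma bonds, and no bond breaks outright. Three bonds change to single bonds: C4-C7 drops to a single bond, C3-C9 drops to a single bond, and N6-O1 drops to a single bond. The fourth change runs the other way: C7-C3 rises to a double bond.

The diene is `CS[c:4]1[cH:7][cH:3][cH:9]o1`, a furan carrying a methylthio group. Its four diene carbons run C4, C7, C3, C9 around the ring, and the ring oxygen joins the two ends, C4 and C9. C4 carries the methylthio group through sulfur and has no hydrogen, while C9, C3 and C7 each carry one hydrogen. The two ends of the diene are therefore different: one bears a substituent and the other does not. The heterodienophile is `C[N:6]=[O:1]`, nitrosomethane, with a nitrogen-oxygen double bond between N6 and O1. N6 carries the methyl group, and O1 carries no further group. As drawn, the substituted end C4 pairs with N6, and the unsubstituted end C9 pairs with O1.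

The product `CS[C@@:4]12[CH:7]=[CH:3][C@@H:9]([O:1][N:6]1C)O2` is a bridged bicycle. The former ring oxygen now spans C4 and C9, and a new nitrogen-oxygen bridge links the same two carbons. C4 now bears nitrogen beside its sulfur, and C9 bears oxygen beside its hydrogen. Both are stereocentres as drawn.

Gas phase, electronic energies, barriers from the separated molecules; the geometries come from B3LYP-D3(BJ)/def2-SVP.

From M06-2X/def2-TZVP to ωB97M-V/def2-TZVP this step's barrier goes from 17.1 kcal/mol to 16.4 kcal/mol: by -0.7 kcal/mol.

Among the 638 steps of its class computed alike the median move is -0.2 kcal/mol; between -1.2 kcal/mol and +0.8 kcal/mol lie eight of ten: this step lies inside that span.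

A small median move, -0.2 kcal/mol: on a next step of this class computed alike allow for 1.0 kcal/mol around the barrier at M06-2X/def2-TZVP with the median added: so near the sum came to the barrier at ωB97M-V/def2-TZVP in eight of ten or more of these steps.

This step's own sum, 16.9 kcal/mol, misses its barrier at ωB97M-V/def2-TZVP by 0.5 kcal/mol: within the allowance.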